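What does a cyclopropyl ring on sulfur, put in place of a methyl group, do to the barrier of this addition to an alkyne? The methyl member is drawn as `C[C:7]#[CH:6].C[S:4][OH:5]>>C/[CH:7]=[CH:6]/[S@:4](C)=[O:5]`: the alkyne `C#CC` meets `CSO`, and the product is `C/C=C/[S@](C)=O`. The cyclopropyl member starts from the same alkyne and `OSC1CC1`, and it ends at `C/C=C/[S@@](=O)C1CC1`.

Reading the labels, C6-S4 forms, C7-H5 forms and O5-H5 breaks. C6 is the terminal carbon of the alkyne, and C7 is the carbon that bears the alkyne's own methyl group. The group that was changed stands directly on S4, an atom that gains a bond. Two questions are open. Does a change on a reacting atom move the barrier at all? And if it does, what differs between the two transition states?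

The barrier has to be known for both members, on one footing: the level is ωB97M-V/def2-TZVP//B3LYP-D3(BJ)/def2-SVP in the gas phase, the energies are given in electronic energy and a barrier is counted from the separated molecules, unless something else is named. On that footing, from the cyclopropyl member to the methyl member the barrier in electronic energy above the separated molecules at ωB97M-V/def2-TZVP//B3LYP-D3(BJ)/def2-SVP in the gas phase goes down by 2.1 kcal/mol, from 19.0 kcal/mol to 16.9 kcal/mol.

An energy gap alone says nothing about the bonds at the saddle point, and those need a definition too: charges are IAO charges and bond orders are Wiberg bond orders in the IAO basis, at B3LYP-D3(BJ)/def2-SVP. The group stands on S4. The bond to ask about next is C6-S4, then O5-H5 on the neighbouring oxygen, then C7-H5 at the far end of the hydrogen's path. How far has each come in each member, and what charge sits on each reacting atom? The two members are about the same in the share of its change in bond order that C7-H5 has made, the share of its change in bond order that C6-S4 has made, the share of its change in bond order that O5-H5 has made, the charge on C7, the charge on C6, the charge on S4, the charge on O5 and the charge on H5, all at the transition state.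

A sceptic still wants the hydrogen's passage inside each member, with the breaking bond set against the forming one. At the transition state of the methyl member, O5-H5 and C7-H5 are about equally far along. In the other member, O5-H5 and C7-H5 are about equally far along at the transition state of the cyclopropyl member.

Where does the step end in each case? The reaction energy in electronic energy between the separate, relaxed molecules of the two sides at ωB97M-V/def2-TZVP//B3LYP-D3(BJ)/def2-SVP in the gas phase for the cyclopropyl member, -29.3 kcal/mol, and that for the methyl member, -29.8 kcal/mol, are about the same.

One check remains: does the difference in barrier depend on the method used? The barrier in electronic energy above the separated molecules at B3LYP-D3(BJ)/def2-SVP in the gas phase for the cyclopropyl member, 11.8 kcal/mol, and that for the methyl member, 11.3 kcal/mol, are about the same.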